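Notes to self, structures first. Groups on the reacting atoms, as drawn in `COC(=O)[C:9]#[N+:7][S-:3].CC(C)(C)[C:2]#[CH:8]>>COC(=O)[c:9]1[n:7][s:3][c:2](C(C)(C)C)[cH:8]1`: a methyl ester group on C9, a tert-butyl group on C2, one hydrogen on C8, and no substituent on S3. The step drawn here, read from left to right, is a 1,3-dipolar cycloaddition of a nitrile sulfide to an alkyne. On the left, the nitrile sulfide is a three-atom chain: C9 triple-bonded to N7, N7 with a formal plus charge, and S3 at the chain end with a formal minus charge. Its partner is a terminal alkyne whose triple bond is C8-C2. On the right stands a single neutral molecule, an isothiazole, with a five-membered ring made of C9, N7, S3, C2 and C8. Nothing leaves: every atom of both molecules on the left is in it. Two bonds are new, C9-C8 and S3-C2, and these close the ring. None is gone outright: C9-N7 and C8-C2, triple bonds on the left, stand as ring bonds on the right. The ester group stands on the ring carbon bonded to nitrogen, the tert-butyl group on the ring carbon bonded to sulfur, and the lone ring hydrogen on the carbon between those two. By reaction energy is meant the difference between the separate, relaxed molecules of the two sides; the energies are electronic, in the gas phase; one set of geometries, optimised at B3LYP-D3(BJ)/def2-SVP, serves both levels. This step's reaction energy reads -78.4 kcal/mol at B3LYP/def2-SVP and -87.1 kcal/mol at B3LYP-D3(BJ)/def2-SVP: the reaction energy shifts by -8.7 kcal/mol. In this class, with 396 steps counted, the shift has a median of -8.8 kcal/mol, eight of ten from -10.6 kcal/mol to -7.0 kcal/mol; among those counted, this step lies inside that span. For a further step in this class, take 8.8 kcal/mol off its reaction energy at B3LYP/def2-SVP to estimate the one at B3LYP-D3(BJ)/def2-SVP, give or take 1.8 kcal/mol (how far that span reaches from its median); such a margin covers the move from one level to the other and says nothing of the error left at the second. This step by the rule: -78.4 kcal/mol less 8.8 kcal/mol comes to -87.2 kcal/mol; at B3LYP-D3(BJ)/def2-SVP the calculation gives -87.1 kcal/mol; the two values lie 0.1 kcal/mol apart, inside the margin.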